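Look at the step on the board: `CC/[N:9]=[C:3](\C)[N:7](CC#N)[C:1](C)=O>>CC[N:9](/[C:3](C)=[N:7]/CC#N)[C:1](C)=O`. What comes to the forecaster's mind at first sight? The forecaster pictured N7, C3 and N9 as a rigid bridge, and it reasoned that C1 could only swing from one nitrogen to the other across that bridge. The step drawn here, read from left to right, is a 1,3-shift of an acyl group between the two nitrogens of an amidine.

You can read the rest off the drawing yourselves. N7 carries the acetyl group and a cyanomethyl group, and N9 carries an ethyl group. C3 carries a methyl group. C1-N9 forms and C1-N7 breaks, while N7-C3 rises to a double bond and C3-N9 drops to a single bond.

What should the shift look like halfway across? The forecaster expected C1 to be bound partly to both N7 and N9 at that point. Which nitrogen should give C1 up more easily? The forecaster argued that the cyano group should make N7 a weaker donor and a better leaving nitrogen. It reasoned that N9 should be the more nucleophilic partner. The forecaster concluded that the product should lie somewhat below the reactant. From this it expected a central, nearly symmetric transition state. It expected the forming bond to be slightly longer than the breaking one because of that small energy difference. The forecaster judged that giving up the amide conjugation should cost energy, and it guessed a figure for the barrier. It guessed a length for each of the two partial bonds as well.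

Now turn to the numbers, and start with the height of the climb. What follows is electronic energy at ωB97M-V/def2-TZVP on geometries from B3LYP-D3(BJ)/def2-SVP in the gas phase wherever nothing else is named, with each barrier counted from the minimum at the reactant end of the path. The calculation gives a barrier in electronic energy above the minimum at the reactant end of the path at ωB97M-V/def2-TZVP//B3LYP-D3(BJ)/def2-SVP in the gas phase that comes to 29.4 kcal/mol. The blind forecast of 27.0 kcal/mol for the barrier in electronic energy above the minimum at the reactant end of the path at ωB97M-V/def2-TZVP//B3LYP-D3(BJ)/def2-SVP in the gas phase was 2.4 kcal/mol too low. Where does the path end? The computed profile closes with a reaction energy of -1.8 kcal/mol in electronic energy between the minima at the two ends of the path at ωB97M-V/def2-TZVP//B3LYP-D3(BJ)/def2-SVP in the gas phase.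

What sort of point stands at the top? The optimised structure there has a single imaginary frequency of 280i cm-1. Which bonds stretch in that motion? C1-N9 makes up 61% of the stretching of the two forming and breaking bonds in the imaginary mode, and C1-N7 makes up 39% of the stretching of the two forming and breaking bonds in the imaginary mode.

Take C1-N7, the bond that breaks. The reactant shows C1-N7 measuring 1.41 Å at the reactant end of the path. The saddle point of the path has C1-N7 measuring 1.71 Å at the transition state. The forecast of 1.88 Å for C1-N7 was 0.17 Å too long.

Now take C1-N9, the bond that forms. The product shows C1-N9 measuring 1.41 Å at the product end of the path. Back at the saddle point you find C1-N9 measuring 1.77 Å at the transition state. The forecast of 2.02 Å for C1-N9 was 0.25 Å too long.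

What do the atoms carry along the way? The bond orders are of Wiberg's kind, in the IAO basis and the charges are IAO charges, at B3LYP-D3(BJ)/def2-SVP. The reactant has a charge of -0.18 e on N7 at the reactant end of the path and a charge of -0.31 e on N9. The transition state has a charge of -0.26 e on N7 at the transition state and a charge of -0.23 e on N9. On the acetyl carbon you see a charge of 0.44 e on C1 at the reactant end of the path and a charge of 0.45 e on C1 at the transition state.

Next, the bond orders. The saddle point has C1-N9 with a bond order of 0.53 and C1-N7 with a bond order of 0.60. Around C3 you read N7-C3 with a bond order of 1.33 and C3-N9 with a bond order of 1.51. How far along does that put the two main bonds? C1-N9 has covered 48% of the way to its product bond order, and C1-N7 has covered 46% of the way to its product bond order. On average the two forming and breaking bonds stand at 47% of their change in bond order. On the look of the saddle point: the blind forecast that the transition state would be central holds: this is a central transition state.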